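`CCCC[c:2]1[n:3][n:1][n:8](C)[n:5]1`

Notes to self on this ring cleavage, starting from the substituents. C2 carries the butyl chain, N8 carries the methyl group, and the other three ring atoms, N3, N1 and N5, carry no substituent at all. The whole step as drawn: `CCCC[c:2]1[n:3][n:1][n:8](C)[n:5]1>>CCCC[C:2]#[N+:5][N-:8]C.[N:3]#[N:1]`.

Walk round the ring on the left: C2 is bonded to N3 and N5, N3 to N1, N1 to N8, and N8 back to N5, so this is a five-membered ring of one carbon and four nitrogens. On the right there is no ring left, just two separate molecules. One is a molecule of nitrogen, made of N3 and N1 and nothing else. The other reads as an open chain: butyl, C2, N5, N8, methyl.

To get from left to right, C2-N3 breaks and N8-N1 breaks. These are the two bonds that tie N3 and N1 to the rest of the ring, and both are lost in this one step. N1-N3 is a ring bond on the left and is drawn as a triple bond on the right. C2-N5 is also a ring bond on the left and is also drawn triple on the right. N5 stays attached to N8. The drawn product chain carries a formal plus on N5 and a formal minus on N8, whereas the ring as drawn carries no formal charges. The butyl chain and the methyl group both stay where they are, whole.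

How high is the saddle point that separates the ring from these two fragments?

Energies are electronic, at B3LYP-D3(BJ)/def2-SVP; the barrier is counted from the minimum at the reactant end of the path; each number in a solvent rests on single points at the gas-phase geometries and is set against the gas phase; 0.5 kcal/mol or less counts as about the same. For this ring cleavage, the calculation finds a barrier of 43.9 kcal/mol in the gas phase. For acetonitrile, the conductor-like model raises the barrier by 3.0 kcal/mol; SMD raises it by 3.8 kcal/mol. For toluene, the conductor-like model raises the barrier by 1.7 kcal/mol; SMD raises it by 2.2 kcal/mol. Acetonitrile leaves the barrier 1.3 kcal/mol above where toluene leaves it, both in the conductor-like model. The charges are IAO charges. The labelled atoms are C2, N3, N1, N8 and N5, the atoms of the ring as drawn; C2-N3 and N8-N1 break at them, and C2-N5 and N1-N3 are the bonds drawn triple in the products. Signs aside, the labelled atoms bear 0.50 e less charge at the transition state than at the reactant end of the path. Take 100 steps computed alike whose labelled atoms bear over 0.10 e less charge, signs aside, at the transition state: acetonitrile in the conductor-like model lowers the barrier in 31 of them, leaves it about the same in 35 and raises it in 34; this step is among the 34 with the higher barrier; in SMD acetonitrile raises this step's barrier.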